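Let us begin with what the forecaster could see: the structures, the bonds that change, the level and the medium. What it could not see is any number from the calculation. So we stand where it stood and write the step on the board: `C[CH2:3][NH:1][CH:7]=O>>[H]/[N:1]=[CH:3]\C.O=[CH2:7]`.

Reading the left side, N1 carries C3 and the formyl carbon C7, and C3 carries H3 and a methyl group. On the right side stand two molecules: N1 and C3 make up the imine, and C7 with H3 makes up formaldehyde. The ring of the transition state has four atoms: H3, C3, N1 and C7. So H3 has to travel from C3 to C7, across N1. C7-H3 forms, C3-H3 breaks, N1-C7 breaks, and C3-N1 rises to a double bond.

From these structures the forecaster reasoned that a hydrogen shift across one intervening atom would be awkward. It argued that the angles at H3 and N1 would sit far from ideal, and that the orbitals would overlap poorly. It expected a four-centre transfer to be costly for that reason. The forecaster also thought that the energy balance would work against the step. Delocalisation of the nitrogen lone pair should reinforce N1-C7, and the strong bond C3-H3 would be given up. The forecaster judged that the imine pi bond and the new bond at C7 would be poor compensation. The step should therefore be clearly endothermic, and the transition state should lie toward the products. It concluded that N1-C7 should be substantially stretched and that C7-H3 should already be fairly short. The forecaster then guessed a value for the barrier and a value for each of these two lengths, and it expected a late transition state.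

Now we turn to the calculation, and to the energies. Unless something else is named, an energy here is an electronic energy at ωB97M-V/def2-TZVP on geometries from B3LYP-D3(BJ)/def2-SVP in the gas phase, and a barrier is counted from the minimum at the reactant end of the path. For the whole step we write down a reaction energy in electronic energy between the minima at the two ends of the path at ωB97M-V/def2-TZVP//B3LYP-D3(BJ)/def2-SVP in the gas phase that comes to 36.3 kcal/mol. How high is the climb to the saddle point? The barrier in electronic energy above the minimum at the reactant end of the path in the gas phase, always with the saddle point and the minima on both sides as optimised at B3LYP-D3(BJ)/def2-SVP, comes to 86.8 kcal/mol at B3LYP-D3(BJ)/def2-SVP, 88.7 kcal/mol at M06-2X/def2-TZVP and 87.7 kcal/mol at ωB97M-V/def2-TZVP. The blind forecast of 70.0 kcal/mol for the barrier in electronic energy above the minimum at the reactant end of the path at ωB97M-V/def2-TZVP//B3LYP-D3(BJ)/def2-SVP in the gas phase came out 17.7 kcal/mol too low.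

That saddle point has a single imaginary frequency of 1115i cm-1, and the path runs in one stage. Which bonds carry the motion? C3-H3 makes up 56% of the stretching of the three forming and breaking bonds in the imaginary mode, C7-H3 makes up 40% of the stretching of the three forming and breaking bonds in the imaginary mode, and N1-C7 makes up 4% of the stretching of the three forming and breaking bonds in the imaginary mode.

Now the geometry, starting with the bond that forms. The optimised product end has C7-H3 measuring 1.12 Å at the product end of the path, and the saddle point has C7-H3 measuring 1.31 Å at the transition state. The forecast of 1.40 Å for C7-H3 came out 0.09 Å too long, which counts as a hit. On to the amide link: the reactant end has N1-C7 measuring 1.36 Å at the reactant end of the path, and the saddle point has N1-C7 measuring 1.64 Å at the transition state. The forecast of 1.90 Å for N1-C7 came out 0.26 Å too long. For the bond that H3 leaves, the reactant end gives C3-H3 measuring 1.10 Å at the reactant end of the path, and the saddle point gives C3-H3 measuring 1.69 Å at the transition state.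

Lengths alone leave us wanting a second measure of how far each bond has come. By bond order is meant the Wiberg bond order in the IAO basis, by charge the IAO charge, at B3LYP-D3(BJ)/def2-SVP. The saddle point carries C7-H3 with a bond order of 0.58 at the transition state, C3-H3 with a bond order of 0.24 and N1-C7 with a bond order of 0.69. Alongside these stands C3-N1 with a bond order of 1.32.

We can also follow the migrating atom on the board. H3 itself has 0.16 e on H3 at the reactant end of the path and 0.01 e on H3 at the transition state. The carbon it leaves has -0.13 e on C3 at the reactant end of the path and 0.08 e on C3 at the transition state. The carbon where it lands has 0.30 e on C7 at the reactant end of the path and 0.21 e on C7 at the transition state.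

What remains is the way travelled by each bond. For the two bonds to H3, C7-H3 has covered 63% of the way to its product bond order, and C3-H3 has covered 74% of the way to its product bond order. Along the path C3-H3 and C7-H3 change together. The amide link comes next: N1-C7 has covered 47% of the way to its product bond order at the transition state. At the transition state, C3-H3 is further along than N1-C7, and at the transition state, N1-C7 is less advanced than C7-H3. The three forming and breaking bonds have made 61% of their change in bond order on average at the transition state. The blind forecast that the transition state would be late holds: the transition state is late.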